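`CC(C)(C)[S@:3](=O)[O:9][CH2:7][CH:6]=[C:1](C)C`

The bonds at issue are C1-S3 and C7-O9 in `CC(C)(C)[S@:3](=O)[O:9][CH2:7][CH:6]=[C:1](C)C>>CC(C)(C)[S@@:3](=O)([C:1](C)(C)[CH:6]=[CH2:7])=[O:9]`. As drawn, from left to right, this step is a [2,3] rearrangement of an allyl sulfinate to an allyl sulfone. On the left stands the sulfinate `C[C:1](C)=[CH:6][CH2:7][O:9][S@@:3](=O)C(C)(C)C`. Its sulfur S3 carries a tert-butyl group, a terminal oxygen and O9, the oxygen that links it to the carbon chain. From O9 the chain runs to the methylene carbon C7, then to C6, which bears one hydrogen, and across a double bond to C1, which bears two methyl groups and no hydrogen. On the right stands the sulfone `[CH2:7]=[CH:6][C:1](C)(C)[S:3](=O)(=[O:9])C(C)(C)C`. Its sulfur S3 carries the tert-butyl group, two oxygens drawn with double bonds, one of them O9, and C1 as its fourth partner. C1 there bears its two methyl groups and C6, and C6 ends in the terminal methylene carbon C7. C1-S3 is the new bond, joining the sulfur to the carbon with the two methyl groups. C7-O9 is lost, and C7 has no oxygen on the product side. O9-S3 rises to a double bond. C6-C7 rises to a double bond, and C1-C6 drops to a single bond. Each reaction energy is taken between the reactant and the product, each at its lowest located minimum; only the level of the energy changes: the geometries are those of B3LYP-D3(BJ)/def2-SVP; all energies are electronic energies in the gas phase. For this step the calculation gives a reaction energy of 6.9 kcal/mol at B3LYP-D3(BJ)/def2-SVP and of -5.0 kcal/mol at B3LYP-D3(BJ)/def2-TZVP: the reaction energy shifts by -11.9 kcal/mol; the reaction energy's sign turns between the two levels. In this class, with 97 steps counted, the median shift is -14.5 kcal/mol, with eight of ten between -15.4 kcal/mol and -13.2 kcal/mol; this step is among those counted and lies over that span. With a further step of this class in hand, take 14.5 kcal/mol off its reaction energy at B3LYP-D3(BJ)/def2-SVP to estimate the one at B3LYP-D3(BJ)/def2-TZVP, with a margin of 1.3 kcal/mol, as far as that span reaches from the median; such a margin covers the move from one level to the other and says nothing of the error left at the second. For this step the rule yields 6.9 kcal/mol less 14.5 kcal/mol, that is -7.6 kcal/mol; the value computed at B3LYP-D3(BJ)/def2-TZVP is -5.0 kcal/mol, a gap of 2.6 kcal/mol, outside the margin.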